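`CC(=O)[N-:3][N+:7](C)=[CH2:5].N#CC[C:8]#[CH:9]`

How much does the barrier of this ring closure depend on the one group that stands on C8?

The cyanomethyl member is drawn as `CC(=O)[N-:3][N+:7](C)=[CH2:5].N#CC[C:8]#[CH:9]>>CC(=O)[N:3]1[N:7](C)[CH2:5][C:8](CC#N)=[CH:9]1`, and the oxazol-2-yl member as `CC(=O)[N-:3][N+:7](C)=[CH2:5].c1coc([C:8]#[CH:9])n1>>CC(=O)[N:3]1[N:7](C)[CH2:5][C:8](c2ncco2)=[CH:9]1`. Both begin from the same partner, `CC(=O)[N-:3][N+:7](C)=[CH2:5]`, which has a formal negative charge on N3, a formal positive charge on N7 and a methylene end at C5. Each alkyne has a terminal C9 that carries hydrogen, and C8 carries the varied group. In one member a methylene links the cyano group to C8; in the other the oxazole ring is attached to C8 directly. Nothing else differs. Two bonds form, C5-C8 and N3-C9, while C5-N7 drops to a single bond and C8-C9 drops from a triple to a double bond. The change therefore sits on an atom that gains a bond.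

What has to be known? Does the barrier respond to the group at all? Does the response show at C8 alone, or at C9 too? And does the end of the step differ?

A barrier needs a stated convention: energies are given in electronic energy at ωB97M-V/def2-TZVP//B3LYP-D3(BJ)/def2-SVP in the gas phase and a barrier is counted from the separated molecules, unless something else is named. On that footing, from the cyanomethyl member to the oxazol-2-yl member the barrier in electronic energy above the separated molecules at ωB97M-V/def2-TZVP//B3LYP-D3(BJ)/def2-SVP in the gas phase goes down by 3.9 kcal/mol, from 11.3 kcal/mol to 7.4 kcal/mol.

Now the saddle points, beginning at the atom that holds the group. How long is the forming bond there? C5-C8 at the transition state of the oxazol-2-yl member, 2.36 Å, is longer than that bond at the transition state of the cyanomethyl member, 2.32 Å.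

What about the forming bond at C9? The optimised structures have C5-C8 at 2.32 Å and N3-C9 at 2.23 Å at the transition state of the cyanomethyl member, and C5-C8 at 2.36 Å and N3-C9 at 2.23 Å at the transition state of the oxazol-2-yl member.

A distance alone leaves open how far each bond has come, and that question is put to the bond orders: bond orders are Wiberg bond orders in the IAO basis, at B3LYP-D3(BJ)/def2-SVP. In the calculation, at the transition state of the cyanomethyl member, C5-C8 and N3-C9 are about equally far along, and N3-C9 and C5-C8 are about equally far along at the transition state of the oxazol-2-yl member. Set side by side, the two members are about the same in the N3-C9 distance, the share of its change in bond order that C5-C8 has made and the share of its change in bond order that N3-C9 has made, all at the transition state.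

Where on the path do these saddle points stand? The transition state is early in both members.

Where does each path end? The products are `CC(=O)N1C=C(CC#N)CN1C` and `CC(=O)N1C=C(c2ncco2)CN1C`. The reaction energy in electronic energy between the separate, relaxed molecules of the two sides at ωB97M-V/def2-TZVP//B3LYP-D3(BJ)/def2-SVP in the gas phase for the cyanomethyl member, -66.3 kcal/mol, is higher than that for the oxazol-2-yl member, -70.5 kcal/mol.

Does the difference in barrier depend on the level of theory? The barrier in electronic energy above the separated molecules at B3LYP-D3(BJ)/def2-SVP in the gas phase for the cyanomethyl member, 6.1 kcal/mol, is higher than that for the oxazol-2-yl member, 2.5 kcal/mol.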